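`CCO[C:6](=[O:9])[C@H:5](C)[Si:2](C)(C)C`

C5 carries a hydrogen, a methyl group and the trimethylsilyl group, bound through Si2. Next to it stands C6, the ester carbon, which holds the ethoxy group and the carbonyl oxygen O9. The step as drawn is `CCO[C:6](=[O:9])[C@H:5](C)[Si:2](C)(C)C>>CCO/[C:6]([O:9][Si:2](C)(C)C)=[CH:5]\C`.

As drawn, from left to right, this step is a 1,3-shift of a silyl group from carbon to oxygen.

What has to change? Si2-O9 forms and Si2-C5 breaks. C5-C6 rises to a double bond, and C6-O9 drops to a single bond. C5 keeps its hydrogen and its methyl group.

Which way should the energy go? The forecaster reasoned that a bond from silicon to oxygen was considerably stronger than a bond from silicon to carbon. It reasoned that this surplus would exceed the cost of trading the carbonyl pi bond for a carbon-carbon pi bond. The forecaster thought that the product would also gain from two oxygen lone pairs in conjugation with the new double bond. From the structures the step should therefore be clearly downhill.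

What should the climb cost? The forecaster pictured silicon bridging C5 and O9 at the saddle point. It reasoned that silicon would have to stretch toward O9 with its old bond only partly broken. The forecaster argued that the carbonyl pi system would also be partly disrupted. It thought that the readiness of silicon to expand its coordination would ease the cost. The ester group was expected to help somewhat. A shift of this kind in a neutral closed-shell molecule should still be costly.

How high is the climb? Unless something else is named, an energy here is an electronic energy at ωB97M-V/def2-TZVP on geometries from B3LYP-D3(BJ)/def2-SVP in the gas phase, and a barrier is counted from the reactant at its lowest located minimum. The calculation arrives at a barrier in electronic energy above the reactant at its lowest located minimum at ωB97M-V/def2-TZVP//B3LYP-D3(BJ)/def2-SVP in the gas phase that comes to 34.6 kcal/mol. On the height of this climb, the blind forecast of 33.0 kcal/mol for the barrier in electronic energy above the reactant at its lowest located minimum at ωB97M-V/def2-TZVP//B3LYP-D3(BJ)/def2-SVP in the gas phase came out 1.6 kcal/mol too low, which counts as a hit.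

Does that number depend on the method? Keeping the structures of the saddle point and of the minima on both sides as B3LYP-D3(BJ)/def2-SVP gave them, the barrier in electronic energy above the reactant at its lowest located minimum in the gas phase is 37.9 kcal/mol at B3LYP-D3(BJ)/def2-SVP, 37.4 kcal/mol at B3LYP-D3(BJ)/6-31G(d), 36.7 kcal/mol at PBE0-D3(BJ)/def2-SVP, 37.4 kcal/mol at ωB97X-D/def2-TZVP and 34.6 kcal/mol at ωB97M-V/def2-TZVP. Each reading can be set beside the one from the method that made the geometries. In electronic energy in the gas phase, the change from B3LYP-D3(BJ)/def2-SVP to B3LYP-D3(BJ)/6-31G(d)//B3LYP-D3(BJ)/def2-SVP moves the barrier, counted from the reactant at its lowest located minimum, by 0.5 kcal/mol, which counts as about the same. In the next comparison, in electronic energy in the gas phase, the change from B3LYP-D3(BJ)/def2-SVP to ωB97X-D/def2-TZVP//B3LYP-D3(BJ)/def2-SVP moves the barrier, counted from the reactant at its lowest located minimum, by 0.5 kcal/mol, which counts as about the same. The remaining comparison has it that in electronic energy in the gas phase, the change from B3LYP-D3(BJ)/def2-SVP to PBE0-D3(BJ)/def2-SVP//B3LYP-D3(BJ)/def2-SVP lowers the barrier, counted from the reactant at its lowest located minimum, by 1.2 kcal/mol.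

And the surroundings? Going from the gas phase to a conductor-like polarizable continuum model of toluene at B3LYP-D3(BJ)/def2-SVP, in electronic energy, moves the barrier, counted from the reactant at its lowest located minimum, by 0.8 kcal/mol, which counts as about the same. Beside this stands another reading: going from the gas phase to the SMD (solvation model based on density) continuum model of toluene at B3LYP-D3(BJ)/def2-SVP, in electronic energy, moves the barrier, counted from the reactant at its lowest located minimum, by 0.6 kcal/mol, which counts as about the same. A change of solvent is the last case: going from the gas phase to a conductor-like polarizable continuum model of acetonitrile at B3LYP-D3(BJ)/def2-SVP, in electronic energy, raises the barrier, counted from the reactant at its lowest located minimum, by 1.4 kcal/mol.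

Where does the step lead? The path ends with a reaction energy of 3.8 kcal/mol in electronic energy between the minima at the two ends of the path at ωB97M-V/def2-TZVP//B3LYP-D3(BJ)/def2-SVP in the gas phase. The calculation also holds a reaction energy of 5.8 kcal/mol in electronic energy between the minima at the two ends of the path at B3LYP-D3(BJ)/def2-SVP in the gas phase. Beside these comes a reaction energy of 4.8 kcal/mol in electronic energy between the separate, relaxed molecules of the two sides at ωB97M-V/def2-TZVP//B3LYP-D3(BJ)/def2-SVP in the gas phase. The blind forecast of -15.0 kcal/mol for the reaction energy in electronic energy between the separate, relaxed molecules of the two sides at ωB97M-V/def2-TZVP//B3LYP-D3(BJ)/def2-SVP in the gas phase came out 19.8 kcal/mol too low.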